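In `O=C1CC[N+:1](=[CH2:7])[N-:3]1.CCOC(=O)[C:5]#[CH:8]>>CCOC(=O)[C:5]1=[CH:8][CH2:7][N:1]2CCC(=O)[N:3]21`, two bonds have to be made and no bond has to break outright: C7-C8 forms, joining the outer methylene carbon of the ring compound to the alkyne carbon that carries the hydrogen, and N3-C5 forms, joining the negatively charged ring nitrogen to the alkyne carbon that carries the ester. The ring compound is a five-membered ring made of N1, N3, a carbonyl carbon and two methylene carbons. N3 sits between N1 and the carbonyl carbon and bears the formal minus charge. N1 bears the formal plus charge and, outside the ring, a double bond to C7. The other molecule is a terminal alkyne: C8 holds one hydrogen, and C5 holds the ethyl ester group through its carbonyl carbon. As the new bonds close, C7-N1 drops to a single bond and C8-C5 drops to a double bond. The product has a new five-membered ring of N1, C7, C8, C5 and N3, sharing both nitrogens with the old ring. Both nitrogens are now neutral, C7 is a methylene group between N1 and C8, and C5 bears N3 and the ester.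

For this reaction's class there is a card (the numbers of one class's reactions, counted together), made from 42 reactions that we computed ourselves; as drawn, each is a 1,3-dipolar cycloaddition of an azomethine imine to an alkyne; without exception they pair an azomethine imine with a terminal alkyne; where a reaction has more than one path, the card counts the one that bonds the substituted carbon of the alkyne to the nitrogen end of the dipole. The level is ωB97M-V/def2-TZVP//B3LYP-D3(BJ)/def2-SVP in the gas phase, the energies are electronic, and a barrier counts from the separated molecules. From 4.4 kcal/mol to 13.3 kcal/mol run the middle eight tenths of the card's barriers; the median of all is 9.9 kcal/mol. As an estimate for a member left out, the median of the others has a mean absolute error of 2.7 kcal/mol; for 43% of the members it lies within two kcal/mol. The card's estimate for this reaction, made without it, comes to 10.0 kcal/mol. For this reaction the calculation gives a barrier of 5.7 kcal/mol. This barrier lies inside the span in which eight of ten of the card's barriers lie. The estimate is 4.3 kcal/mol too high; this miss is larger than the card's mean error, 2.7 kcal/mol. At the saddle point, C7-C8 spans 2.05 Å to 2.28 Å over the card's middle eight tenths, is estimated at 2.15 Å and calculated at 2.07 Å; N3-C5 spans 2.39 Å to 2.62 Å over the card's middle eight tenths, is estimated at 2.50 Å and calculated at 2.50 Å.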